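In the reaction as drawn, `N#Cc1ccc([N+:2](=[CH2:3])[CH-:9]/[CH:7]=[CH:10]\[CH3:4])cc1>>N#Cc1ccc([N:2]([CH3:3])/[CH:9]=[CH:7]\[CH:10]=[CH2:4])cc1`, the reacting atoms C3 and C4 stand at the two ends of an open chain of six atoms, and N2, next to C3 in that chain, bears a para-cyanophenyl group. As drawn, from left to right, this step is a [1,6] shift of hydrogen from a methyl group, cis to the dipole on the far carbon of the vinyl group, to the methylene end of a vinyl azomethine ylide, giving an N-methyl-1-aminodiene. The reactant is an overall neutral molecule drawn with two formal charges: a positive charge on N2 and a negative charge on C9. N2 is joined to the methylene carbon C3 by a double bond, and C3 carries two hydrogens and no carbon substituent. At the far end of the chain, C4 is a methyl carbon, and H4 is one of its three hydrogens. The double bond between C7 and C10 stands next to this methyl group. The product is a neutral tertiary amine, drawn with no formal charges, in which N2 bears a methyl group and a diene chain. One bond is new on the product side: H4-C3 forms, and C3 becomes the carbon of that methyl group on N2. One bond is gone: H4-C4 breaks, and C4 becomes the methylene end of a vinyl group. N2-C3 drops to a single bond. C10-C7 also drops to a single bond. C7-C9 rises to a double bond, drawn cis, with N2 and C10 on the same side. C4-C10 rises to a double bond. Both reaction energies are differences between the reactant and the product, each at its lowest located minimum, product side less reactant side; energies, geometries and harmonic frequencies alike come from B3LYP-D3(BJ)/def2-SVP, gas phase; in this class one molecule becomes another; for the free energies every species is an ideal gas at 1 atm and 298.15 K; the entropy term is minus the temperature times the change of entropy, product side less reactant side, a plus sign for entropy lost. For this step the calculation gives a reaction energy of -28.1 kcal/mol in electronic energy and of -26.3 kcal/mol in free energy: its correction is +1.8 kcal/mol. By itself the entropy term is +0.5 kcal/mol: no molecule is gained or lost, so almost none of the free motion becomes vibration, or vibration free motion; the remaining +1.3 kcal/mol of the correction comes from zero-point energy and thermal enthalpy. For the 17,607 computed steps of whatever class in which one molecule becomes another, the largest with 26 non-hydrogen atoms, the correction has a median of +0.1 kcal/mol, and four in five lie between -1.6 kcal/mol and +3.1 kcal/mol; without a class to go by, the rule by the count of molecules gives the estimate: the electronic reaction energy itself, with a margin of 3.0 kcal/mol. Counting this class alone, 127 steps give a median correction of +1.4 kcal/mol, four in five between +0.3 kcal/mol and +2.5 kcal/mol; the step told here stands inside that range. To estimate the reaction energy in free energy of a further step of this class, add 1.4 kcal/mol to its electronic reaction energy and allow a margin of 1.1 kcal/mol, the greatest distance from the median inside that range; at least four in five of the counted steps lie within it; the margins told here describe the correction's spread, not the reaction energy's accuracy; 1.1 kcal/mol on a median correction of 1.4 kcal/mol: more than half: what the class adds for a further step is the direction of the correction more than a number. On this step the rule by the count of molecules adds nothing: -28.1 kcal/mol against -26.3 kcal/mol computed, 1.8 kcal/mol apart, inside the count's margin of 3.0 kcal/mol. Worked with the class's median, -28.1 kcal/mol plus 1.4 kcal/mol comes to -26.7 kcal/mol, which lies 0.4 kcal/mol from the computed -26.3 kcal/mol, inside the class's margin of 1.1 kcal/mol; here the class's rule comes nearer.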